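Bonds to deal with in `N#CC/C=[C:4]1\[CH2:8][C:9](=O)[O:2]1>>N#CCC=[C:4]=[O:2].O=[C:9]=[CH2:8]`: C8-C4 breaks and C9-O2 breaks, and those two ring bonds share no atom. The reactant is a beta-lactone, a four-membered ring of C4, C8, C9 and O2, with O2 joined to both C4 and the carbonyl carbon C9. C8 is a ring methylene sitting between C4 and C9, and it carries no group. C4 bears an exocyclic double bond to an alkene carbon, and that outer carbon has one hydrogen and a cyanomethyl group on it. With the ring gone, C8-C9 rises to a double bond and O2-C4 rises to a double bond. What comes apart is a pair of ketenes: in one, C9 has double bonds to C8 and to its oxygen; in the other, C4 has double bonds to O2 and to the alkene carbon.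

A card (the numbers of one class's reactions, counted together) of this reaction's class rests on 54 reactions that we have computed ourselves; each is, as drawn, a [2+2] cycloreversion of a 4-alkylidene beta-lactone to two ketenes; all of them start from a beta-lactone with no group at position 3 and an exocyclic double bond at position 4 whose outer carbon bears either one group or methyl and a second group, a 4-isopropylidene beta-lactone with one group at position 3, or a 4-methylene beta-lactone with methyl and a second group at position 3. The setting: electronic energy, ωB97M-V/def2-TZVP//B3LYP-D3(BJ)/def2-SVP, the gas phase; a barrier is measured from the minimum at the reactant end of the path. The barriers on the card centre on a median of 49.7 kcal/mol and, for eight of ten, stay between 45.1 kcal/mol and 54.1 kcal/mol. As an estimate for a member left out, the median of the others has a mean absolute error of 2.6 kcal/mol; for 52% of the members it lies within two kcal/mol. This reaction's own estimate, made without it, is 49.7 kcal/mol. This reaction's barrier from the calculation itself is 48.6 kcal/mol. Against the card's middle eight tenths this barrier lies inside the span. The estimate missed by 1.1 kcal/mol, too high; that is smaller than the card's mean error of 2.6 kcal/mol. At the saddle point, C8-C4: between 1.61 Å and 1.77 Å in eight of ten of the card's reactions, 1.65 Å by the card's estimate, 1.73 Å in the calculation; C9-O2: between 2.32 Å and 2.46 Å in eight of ten of the card's reactions, 2.42 Å by the card's estimate, 2.37 Å in the calculation.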